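`[O:8]=[CH2:6].[H]/N=C(\N)[O:5][CH:7]=C`

Student: How high is the barrier for slipping formaldehyde into the oxygen-vinyl bond of this isourea, and what does the saddle point look like?

Tutor: Let me begin with somebody who had only the drawings. The forecaster pictured the step as one four-centred exchange. The forecaster mistakenly reasoned that the two nitrogens on the neighbouring carbon would push electron density onto O5 (in fact the imine group draws on that oxygen's lone pair), and concluded that O5 should be a fair nucleophile toward the carbonyl carbon C6. It therefore expected the bond between these two atoms to be the most advanced change at the transition state. The forecaster thought that the vinyl pi system could steady the positive character building on C7 during the handover, which is probably mistaken, since a vinyl cation's empty orbital lies at right angles to its own pi bond. The forecaster also argued that a four-membered array would give poor orbital overlap, and it expected a barrier to suit. The forecaster judged that trading one pi bond for one sigma bond should leave the product a little below the reactants or level with them, so that the transition state should be central. For the lengths, it expected the new bond to O5 to be the tighter one and the new bond to O8 to be somewhat longer.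

Now the drawings themselves. The reactants are `[O:8]=[CH2:6]` and `[H]/N=C(\N)[O:5][CH:7]=C`, and the product is the one molecule `[H]/N=C(\N)[O:5][CH2:6][O:8][CH:7]=C`. Setting the two sides next to each other, C6-O5 forms, C7-O8 forms and C7-O5 breaks. The carbonyl bond C6-O8 drops to a single bond. The four reacting atoms O5, C6, O8 and C7 make a ring of four at the saddle point.

For the geometry of that ring, the calculation gives lengths of 1.59 Å for C6-O5 and 1.95 Å for C7-O8 and 1.77 Å for C7-O5 at the transition state. To say how much of each bond is there we need a definition: by bond order is meant the Wiberg bond order in the IAO basis, by charge the IAO charge, at B3LYP-D3(BJ)/def2-SVP on the data set's geometries. With that in hand, the calculation gives a C6-O5 bond order of 0.68 at the transition state and a C7-O8 bond order of 0.40. The bond that breaks shows a C7-O5 bond order of 0.53, and the former carbonyl shows a C6-O8 bond order of 1.23. On how far each new bond has come: C6-O5 has made 70% of its change in bond order, and C7-O8 has made 39% of its change in bond order. For the breaking bond, C7-O5 has made 49% of its change in bond order. On the two forming bonds, C6-O5 is further along than C7-O8 at the transition state. Over the whole ring, on average the three forming and breaking bonds stand at 53% of their change in bond order at the transition state. The two oxygens carry a charge of -0.54 e on O8 and a charge of -0.28 e on O5.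

Now your question about height. A word on conventions: unless something else is named, an energy here is an electronic energy at B3LYP-D3/TZVP in the gas phase, and a barrier is counted from the separate reactants, each as the data set optimised it on its own. The energies are the RGD1 data set's own, at B3LYP-D3/TZVP; the set assigned the saddle point to this reaction with a trained classifier and reports no path followed from it at a DFT level; bond orders and charges are ours, at B3LYP-D3(BJ)/def2-SVP on the data set's geometries. The calculation gives a 63.2 kcal/mol barrier in electronic energy at B3LYP-D3/TZVP in the gas phase (above the separate reactants, each as the data set optimised it on its own). Between the two sides it gives a -14.6 kcal/mol reaction energy in electronic energy at B3LYP-D3/TZVP in the gas phase (between the molecules of the two sides, each as the data set optimised it on its own). At this level the calculation puts the product further below the separate reactants than was forecast. For the way back it gives a reverse barrier of 77.8 kcal/mol in electronic energy at B3LYP-D3/TZVP in the gas phase (above the product as the data set optimised it on its own).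

That leaves the verdicts, item by item. On the height: the blind forecast of 42.0 kcal/mol for the barrier in electronic energy at B3LYP-D3/TZVP in the gas phase (above the separate reactants, each as the data set optimised it on its own) lies 21.2 kcal/mol under the calculated value. On the position of the saddle point: the blind forecast that the transition state would be central holds: the saddle point is central. On the bond from the carbonyl carbon to the isourea oxygen: the blind forecast of 1.85 Å for C6-O5 at the transition state is 0.26 Å longer than the calculated value. On the bond from the vinyl carbon to the carbonyl oxygen: the forecast of 2.00 Å for C7-O8 is 0.05 Å longer than the calculated value and counts as a hit.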